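In `C[C:6](C)=[C:1](C)C[N:2](C)[CH:3]=O>>C[C:6](C)([CH:3]=O)[C:1]1(C)C[N:2]1C`, the alkene carbon C6 carries two methyl groups, its partner C1 carries a methyl group and a methylene group, and that methylene group is bonded to N2, which bears a methyl group and the formyl carbon C3. What changes in this step is this: a carbon-carbon bond forms, a carbon-nitrogen bond forms, a carbon-nitrogen bond breaks and a carbon-carbon double bond becomes a single bond; the class of this step holds steps that start from one molecule, taken from two public data sets and computed anew, that share one pattern of such changes with it. The sorting looks at the changing bonds and at which of them share an atom, at nothing beyond in the molecule; the members hold up to 10 non-hydrogen atoms. The reactant is one open-chain molecule: an alkene with four carbon groups on it and no hydrogen, tied through a single methylene carbon to the nitrogen of a formamide. The formyl carbon C3 holds its hydrogen and its doubly bonded oxygen, and its third bond runs to N2. Across the step the formyl group changes partners: N2-C3 breaks and C6-C3 forms, which puts the formyl carbon on the alkene end that carries the two methyl groups. The nitrogen takes up the other alkene end: N2-C1 forms, and C1-C6 drops to a single bond. At the saddle point the reacting atoms C1, N2, C3 and C6 form a ring of four atoms. New in the product is a three-membered ring of N2, C1 and the methylene carbon. N2 now bears its methyl group and two ring carbons, C1 bears a methyl group and C6 beside its two ring bonds, C6 bears two methyl groups, C1 and the formyl carbon, and C3 bears C6, its hydrogen and its oxygen. Geometries from B3LYP-D3(BJ)/def2-SVP; on them electronic energies in the gas phase, barriers from the minimum at the reactant end of the path. This step's barrier is 68.2 kcal/mol at B3LYP-D3(BJ)/def2-SVP and 66.5 kcal/mol at ωB97M-V/def2-TZVP: it moves by -1.7 kcal/mol. The class's own record, 182 steps computed alike: a median move of -1.7 kcal/mol, eight of ten from -3.8 kcal/mol to +2.4 kcal/mol: this step lies inside that span. The class's median move, -1.7 kcal/mol, is smaller than the allowance, so it is the allowance that counts; for a next step of this class computed alike, add the class's median to its barrier at B3LYP-D3(BJ)/def2-SVP and allow 4.1 kcal/mol either way for the barrier at ωB97M-V/def2-TZVP: it held in eight of ten or more of these steps. Left as it stands, this step's 68.2 kcal/mol at B3LYP-D3(BJ)/def2-SVP lies 1.7 kcal/mol from its barrier at ωB97M-V/def2-TZVP; once the median is added the distance is 0.0 kcal/mol (the sum: 66.5 kcal/mol): within the allowance. This step is one of the 182 steps counted.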